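What does the drawing itself settle? Here it is: `c1([c:1]c2[C@@H](CC[C@@H]3O[C@@]3(Cc2cc1C)C)C)OC[CH:9]=[CH2:7]>>[c:1]12c(c(cc3C[C@]4(O[C@H]4CC[C@H](c32)C)C)C)OC[C@@H:9]1[CH2:7]`. C1 is an arene carbon that carries the unpaired electron and bears no hydrogen. One ring neighbour of C1 bears the oxygen of the allyl group; the other bears a ring carbon with a methyl group on it. Behind the oxygen comes a methylene group, then C9, which carries one hydrogen and is doubly bonded to C7, the terminal methylene carbon.

Which bonds have to change? C9-C1 forms, C7-C9 becomes single, and the drawing shows no bond that breaks. In the product, the unpaired electron stands on C7. As drawn, the step is a closure of a five-membered ring by an aryl radical onto an allyl group.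

The drawing is silent on geometry, so a sceptic has to ask for it. How far apart are C9 and C1 at the saddle? The optimised structure has C9-C1 at 2.33 Å in the transition structure, and the product has C9-C1 at 1.53 Å at the end of the path. And what of the double bond between C7 and C9? The calculation returns C7-C9 at 1.32 Å in the path's first minimum, C7-C9 measuring 1.34 Å in the transition state and C7-C9 measuring 1.48 Å at the product end.

Geometry gives no energy, and two questions remain: how large is the barrier, and where does the step finish? For the energies, the measure is gas-phase free energy (low modes treated after Grimme, 1 atm and 298 K), from the reactant-side minimum. The source of geometries and energies is OrbMol v2, a neural network potential. The climb to the transition state comes out as a barrier of 2.6 kcal/mol. For the step as a whole, the computation finds a reaction energy of -32.3 kcal/mol, from start to end of the path. The path started from a single starting conformer. The potential stands in for ωB97M-V/def2-TZVPD.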